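How high is the barrier for `C[C:6](=O)[CH:7](N)O/[N:9]=[CH:1]\C>>C[C:6](=O)[CH:1](C)[N:9]1O[CH:7]1N`, and what does its transition state look like?

On seeing these structures, the forecaster thought that an acyl fragment would migrate in one concerted event. That is a good place to begin, so let us read the drawing with the same eyes. In the reactant, C7 carries an amino group, the acetyl carbon C6 and the oxygen that leads on to N9, and N9 is doubly bonded to C1. In the product, C6 is bonded to C1, N9 is bonded to both C1 and C7, and C7, N9 and the oxygen make a three-membered ring. So C7-C6 breaks, C6-C1 forms, C7-N9 closes the ring and C1-N9 drops to a single bond.

Now follow the reasoning from there. The forecaster reasoned that nothing strong would repay the lost carbon-nitrogen double bond. It expected the product to gain little from a three-membered ring holding two heteroatoms. The forecaster concluded that the step would be distinctly uphill. It reasoned that such a step should have a late transition state. The forecaster expected C7-C6 to be already long there and C7-N9 already fairly short. The forecaster argued that poor orbital alignment would hold back a neutral migration across four atoms and that no charge separation would help it. From there the forecaster guessed a figure for the barrier and one each for those two lengths.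

Let us now go through the calculation one item at a time, beginning with the geometry. The calculation locates a saddle point with a single imaginary frequency of 1058i cm-1. The breaking bond starts from a C7-C6 distance of 1.54 Å at the reactant end of the path and stands at a C7-C6 distance of 2.11 Å at the transition state. The forecast of 2.15 Å for C7-C6 came out 0.04 Å too long, which counts as a hit.

Next comes the ring closure. The optimised structure of the product end has a C7-N9 distance of 1.45 Å at the product end of the path, and the saddle point has a C7-N9 distance of 1.99 Å at the transition state. The forecast of 1.75 Å for C7-N9 came out 0.24 Å too short. The new bond between the acetyl carbon and C1 shows a C6-C1 distance of 1.83 Å and a C6-C1 distance of 1.54 Å at the product end of the path.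

Lengths are one measure of the journey, and bond orders are a second. The bond orders are of Wiberg's kind, in the IAO basis and the charges are IAO charges, at B3LYP-D3(BJ)/def2-SVP. At the saddle point the calculation has a C6-C1 bond order of 0.53 at the transition state, a C7-C6 bond order of 0.40 and a C7-N9 bond order of 0.19. The old double bond stands at a C1-N9 bond order of 1.25. C6-C1 has covered 56% of the way to its product bond order, and C7-C6 has covered 57% of the way to its product bond order. C7-N9 has covered 19% of the way to its product bond order. Along the path C7-N9 lags behind C6-C1, and along the path C7-C6 changes before C7-N9.

The motion across the saddle point tells the same kind of thing in its own terms. Of the stretching of the three forming and breaking bonds in the imaginary mode, C6-C1 makes up 55%. Of the stretching of the three forming and breaking bonds in the imaginary mode, C7-C6 makes up 44%. Of the stretching of the three forming and breaking bonds in the imaginary mode, C7-N9 makes up 1%.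

Charges need their starting values beside them. The acetyl carbon has 0.38 e on C6 at the reactant end of the path and 0.29 e on C6 at the transition state. The nitrogen has -0.13 e on N9 at the reactant end of the path and -0.06 e on N9 at the transition state.

Now we can place the saddle point on the path. The three forming and breaking bonds have made 44% of their change in bond order on average. The blind forecast that the transition state would be late does not hold: the saddle point is central.

That leaves the height you asked about. Barriers are counted from the minimum at the reactant end of the path; unless something else is named they are given in electronic energy, in the gas phase, at ωB97M-V/def2-TZVP//B3LYP-D3(BJ)/def2-SVP. With that settled, keeping the structures of the saddle point and of the minima on both sides as B3LYP-D3(BJ)/def2-SVP gave them, the barrier in electronic energy above the minimum at the reactant end of the path in the gas phase is 92.2 kcal/mol at B3LYP-D3(BJ)/def2-SVP, 96.9 kcal/mol at M06-2X/def2-TZVP and 98.0 kcal/mol at ωB97M-V/def2-TZVP. The blind forecast of 60.0 kcal/mol for the barrier in electronic energy above the minimum at the reactant end of the path at ωB97M-V/def2-TZVP//B3LYP-D3(BJ)/def2-SVP in the gas phase came out 38.0 kcal/mol too low.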